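As drawn in `O=[C:8]1CC[N:5]1[CH3:7]>>O=[CH:8]CC[N:5]=[CH2:7]`, a carbonyl group sits on C8 and a methyl group, with C7 as its carbon, sits on N5, and the amide bond N5-C8 joins these two centres. What is called its class here: steps of two public data sets, computed anew, whose bonds form, break and change in order between the same elements and in the same pattern as this one's. The reactant is a lactam: a saturated ring of four atoms made up of the carbonyl carbon C8, two methylene groups in a row, and the nitrogen N5. C8 carries its double-bonded oxygen, one of the methylene groups and N5, and it bears no hydrogen. N5 is bonded to three carbons, namely C8, C7 and the other methylene group of the ring, and it bears no hydrogen either. C7 bears three hydrogens, and H7 is the one of them that takes part in the step. The carbonyl oxygen and the two ring methylene groups stand outside the list of changing bonds. One neutral molecule gives one neutral molecule of the same composition, and no formal charge appears on either side of the arrow. Four bonds change between the named atoms. The C7-H7 bond breaks, and H7 ends up on C8, where the C8-H7 bond forms. The ring bond N5-C8 breaks in the same step, and the C7-N5 bond rises to a double bond. At the transition state the reacting atoms C8, N5, C7 and H7 form a ring of four atoms. The product is an open chain with a new aldehyde group at C8, which now bears the former H7, and a new imine at N5, with C7 as a methylene end that keeps two hydrogens. Both barriers are electronic energies in the gas phase, counted from the minimum at the reactant end of the path, on geometries from B3LYP-D3(BJ)/def2-SVP. Between B3LYP/def2-SVP and B3LYP-D3(BJ)/def2-SVP this step's barrier moves by -0.9 kcal/mol: from 84.3 kcal/mol to 83.4 kcal/mol. Its class, 86 steps computed alike, has a median of -0.3 kcal/mol for that change, with eight of ten from -0.7 kcal/mol to +0.2 kcal/mol: this step lies under the lower end of that span. A small median move, -0.3 kcal/mol: what counts on a next step of this class computed alike is the allowance, 0.5 kcal/mol around the barrier at B3LYP/def2-SVP with the median added: it held in eight of ten or more of these steps. For this step the sum did not come within the allowance: 84.0 kcal/mol, 0.6 kcal/mol from its barrier at B3LYP-D3(BJ)/def2-SVP; with nothing added the two barriers lie 0.9 kcal/mol apart; this step is one of the 86 steps counted.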